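Let me begin with what the forecaster had. It had the structures, the bonds that change, the level, the medium and the questions. It had no number from the calculation. So I start where it started, with the step as drawn: `O=[C:9]1[CH2:4][CH:3]1O>>O=[C:9]=[CH:4][CH2:3]O`.

I read the left side. C3, C4 and C9 make a three-membered ring. C9 carries the carbonyl oxygen. C3 carries the hydroxyl group. H4 is bonded to C4. Now the right side. The ring is gone. C3-C9 breaks. C4-H4 breaks. C3-H4 forms. C4-C9 rises to a double bond, and C9 ends up double-bonded to both the oxygen and C4. Hydrogen moves across the ring while the ring opens. That is all the drawing tells me.

Now the forecaster's reasoning, step by step. The forecaster reasoned that C3-C9 would stretch and that the ring would open toward positive character on C3. It expected the lone pair of the hydroxyl group to help at that centre and to bring the barrier down. It thought H4 would then move onto C3 like a hydride. The forecaster argued that the ring opening and the hydroxyl group would work together, and that a ring bond breaking against a partly remade carbon-hydrogen bond would still cost energy. From that balance it guessed a figure for the barrier. It pictured C3-C9 stretched a long way at the transition state, with the ring essentially open. It expected H4 to be partway across, with C4-H4 stretched to match. The forecaster concluded that far advanced bond breaking, a partial hydrogen transfer and a much more stable product would make the transition state central.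

That is the whole forecast. I turn to the calculation, and I take the energies in order. Before any energy I fix the convention: barriers are counted from the minimum at the reactant end of the path; unless something else is named they are given in electronic energy, in the gas phase, at ωB97M-V/def2-TZVP//B3LYP-D3(BJ)/def2-SVP. The overall balance of the step comes out as a -22.3 kcal/mol reaction energy in electronic energy between the minima at the two ends of the path at ωB97M-V/def2-TZVP//B3LYP-D3(BJ)/def2-SVP in the gas phase.

How high is the climb? The calculation gives a 51.1 kcal/mol barrier in electronic energy above the minimum at the reactant end of the path at ωB97M-V/def2-TZVP//B3LYP-D3(BJ)/def2-SVP in the gas phase. The blind forecast of 42.0 kcal/mol for the barrier in electronic energy above the minimum at the reactant end of the path at ωB97M-V/def2-TZVP//B3LYP-D3(BJ)/def2-SVP in the gas phase lies 9.1 kcal/mol under the calculated value.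

Next, geometry. The reacting atoms at the transition state form a ring of four atoms. I take the bond that gives up the hydrogen. The optimised structures have C4-H4 measuring 1.10 Å at the reactant end of the path, then C4-H4 measuring 1.46 Å at the transition state. The forecast of 1.35 Å for C4-H4 is 0.11 Å shorter than the calculated value.

Now the ring bond. Here I find C3-C9 measuring 1.48 Å at the reactant end of the path, then C3-C9 measuring 1.55 Å at the transition state. The forecast of 2.15 Å for C3-C9 is 0.60 Å longer than the calculated value.

The hydrogen's new partner remains. That bond shows C3-H4 measuring 1.20 Å, then C3-H4 measuring 1.10 Å at the product end of the path.

Lengths are settled, and I move to how far each bond has come. I need a second convention: the bond orders are of Wiberg's kind, in the IAO basis and the charges are IAO charges, at B3LYP-D3(BJ)/def2-SVP. At the saddle point I note a C3-H4 bond order of 0.61 at the transition state and a C4-C9 bond order of 1.34. For the two breaking bonds, the bond order of C4-H4 at the transition state, 0.29, is smaller than that of C3-C9, 0.82.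

Now the progress of each bond. C4-H4 has made 69% of its change in bond order at the transition state. C3-H4 has made 65% of its change in bond order. C3-C9 has made 12% of its change in bond order. I also write down a synchronicity of 0.63 at the transition state. The path runs in one stage. On average the three forming and breaking bonds stand at 49% of their change in bond order at the transition state. The blind forecast that the transition state would be central holds: the transition state is central.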